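The reactant `[NH2:5][C:8](=O)CN1C[CH2:3]1` carries two groups on one methylene bridge: a primary amide and a three-membered aziridine ring, attached through its nitrogen. The carbonyl carbon C8 bears the oxygen, the amino nitrogen N5 and the bridging methylene. C3 is one of the two ring carbons of the aziridine; its neighbours are the ring nitrogen, the other ring carbon and its hydrogens, among them H3. In labelled form the step is `O=[C:8](CN1C[CH2:3]1)[NH2:5]>>O=[C:8]1CN2C[C@@H:3]21.[NH3:5]`. Four bonds are involved. C8-C3 forms and N5-H3 forms. C3-H3 breaks and N5-C8 breaks. The products are ammonia, `[NH3:5]`, and the bicycle `O=[C:8]1CN2C[C@H:3]12`, in which a four-membered ring containing the carbonyl group shares the bond between C3 and the nitrogen with the aziridine. The reacting atoms C3, H3, N5 and C8 form a ring of four atoms at the transition state.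

From the structures alone the forecaster expected a barrier beyond thermal reach. The forecaster reasoned that H3 on a saturated ring carbon should be hard to remove and that C3 should have no inclination to attack C8. It reasoned that N5 would be a poor leaving group until it had begun to take up H3. The forecaster thought that a four-centre arrangement would force poor overlap on the changing bonds. On the sequence, the forecaster mistook N5 for the only basic site, though the aziridine nitrogen is more basic, and argued from this that the making of N5-H3 should come before the rupture of N5-C8. The forecaster pictured the hydrogen transfer as one stage and expected the carbon skeleton to rearrange in a second, all through one saddle point. That saddle point was expected to be late.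

For the energies, the level is B3LYP-D3(BJ)/def2-SVP in the gas phase and the energies are given in electronic energy, unless something else is named; a barrier is counted from the minimum at the reactant end of the path. For the bonding, bond orders are Wiberg bond orders in the IAO basis and charges are IAO charges. The place to look at the four-membered ring is the top of the path, where H3 stands between C3 and N5: at 30% of the stretch of the path in which the bonds change the electronic energy at B3LYP-D3(BJ)/def2-SVP in the gas phase is 86.3 kcal/mol above the minimum at the reactant end of the path, with C8-C3 at 2.25 Å (bond order 0.29), N5-H3 at 1.09 Å (0.68), C3-H3 at 1.77 Å (0.17), N5-C8 at 1.61 Å (0.74). The climb comes out as an 86.3 kcal/mol barrier in electronic energy above the minimum at the reactant end of the path at B3LYP-D3(BJ)/def2-SVP in the gas phase. A second functional on the same geometries gives an 85.6 kcal/mol barrier in electronic energy above the minimum at the reactant end of the path at ωB97M-V/def2-TZVP//B3LYP-D3(BJ)/def2-SVP in the gas phase. Concerning the height, the blind forecast of 75.0 kcal/mol for the barrier in electronic energy above the minimum at the reactant end of the path at B3LYP-D3(BJ)/def2-SVP in the gas phase lies 11.3 kcal/mol under the calculated value.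

The location of this saddle point among the bond changes is the next question. The blind forecast that the transition state would be late does not hold: judged by how far the bond changes have come, the transition state is central. For the two bonds to H3, the calculation finds that along the path C3-H3 and N5-H3 change together. As for N5 and its two changing bonds, the blind forecast that N5-H3 would change before N5-C8 along the path has the numbers leaning in its favour: at the top of the path they put N5-H3 ahead, though not by enough on every measure for a firm call.

What remains to inspect is the end of the stretch, where the carbon skeleton of the bicycle and the departing ammonia can be examined: at 100% of the stretch of the path in which the bonds change the electronic energy at B3LYP-D3(BJ)/def2-SVP in the gas phase is 45.3 kcal/mol above the minimum at the reactant end of the path, with C8-C3 at 1.54 Å (bond order 0.93), N5-H3 at 1.01 Å (0.93), C3-H3 at 2.91 Å (0.00), N5-C8 at 2.20 Å (0.17). On the number of stages, the blind forecast that the path would run in two stages does not hold: along the path the bonds change in one stage.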